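The groups at the reacting atoms can be read from the drawing: `[CH2:1]=[NH+:2][CH2-:4].Fc1cc(F)cc(C[C:9]#[CH:5])c1>>Fc1cc(F)cc(C[C:9]2=[CH:5][CH2:1][NH:2][CH2:4]2)c1`. The step drawn here, read from left to right, is a 1,3-dipolar cycloaddition of an azomethine ylide to an alkyne. On the left, the ylide is a chain of three atoms: C1 is a methylene joined by a double bond to N2, N2 carries one hydrogen and the formal positive charge, and C4 is a methylene with the formal negative charge. In the alkyne, C5 is the terminal carbon, with one hydrogen, and C9 is the inner carbon. C9 carries a methylene group, which links it to a phenyl ring with two fluorine atoms, both meta to that link. On the right stands a single molecule, built on a five-membered ring of four carbons and one nitrogen. Two new bonds close this ring: C1-C5 forms between one methylene end of the ylide and the terminal alkyne carbon, and C4-C9 forms between the other methylene end and the inner alkyne carbon. C1-N2 drops to a single bond, and C5-C9 drops to a double bond, the one double bond of the ring. Both formal charges are gone from the product, where N2 stands as a neutral ring nitrogen between C1 and C4. Each reaction energy is taken between the separate, relaxed molecules of the two sides; the comparison is of electronic energies in the gas phase; one set of geometries, optimised at B3LYP-D3(BJ)/def2-SVP, serves both levels. The reaction energy of this step is -83.7 kcal/mol at M06-2X/def2-TZVP, -88.2 kcal/mol at ωB97M-V/def2-TZVP, a shift of -4.5 kcal/mol. In this class, with 482 steps counted, shifts run from -6.7 kcal/mol to -4.3 kcal/mol in eight cases of ten, with a median of -5.5 kcal/mol; among those counted, this step lies inside that span. On a further step of the class, the estimate of the reaction energy at ωB97M-V/def2-TZVP is the value at M06-2X/def2-TZVP less 5.5 kcal/mol, with a margin of 1.2 kcal/mol, as far as that span reaches from the median; the margin is on the shift between the two levels alone, not on how accurate either level is. For this step the rule yields -83.7 kcal/mol less 5.5 kcal/mol, that is -89.2 kcal/mol; the value computed at ωB97M-V/def2-TZVP is -88.2 kcal/mol, 1.0 kcal/mol away, inside the margin.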